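Let us begin at the board with what the forecaster has in front of it: the structures, the bonds that change and the question asked. It has no number from the calculation. We write the reaction out: `[c:3]1([O-:2])ccc(Br)cc1[C@H]1N(C(C)=O)N=C(c2ccc(Br)cc2)C1.c1(ccc(F)cc1)[CH2:4][Br:6]>>[CH2:4](c1ccc(cc1)F)[O:2][c:3]1c(cc(cc1)Br)[C@@H]1CC(=NN1C(=O)C)c1ccc(Br)cc1.[Br-:6]`. On the substrate, O2 is the negatively charged oxygen on the ring carbon C3. In the fluorobenzyl bromide, C4 is the methylene carbon, bonded to Br6 and to the fluorinated ring. O2-C4 forms and C4-Br6 breaks, and bromide appears on the product side. As drawn, the step is an SN2 attack on an alkyl halide by an aryloxide.

The forecaster reasoned that a delocalised aryloxide should be less reactive than an alkoxide. It thought the ring bromine para to the oxygen should soften the nucleophile further. It judged that the primary carbon C4 should offer little hindrance. It reasoned that the ring on the benzylic carbon should stabilise the transition state through conjugation. The forecaster expected a clearly exothermic step, since bromide should be a much weaker base than the aryloxide. The forecaster inferred a figure for the barrier from these points. It judged that the exothermic step should favour an early to roughly central transition state. It expected benzylic substitution to give long partial bonds at that transition state. The breaking C4-Br6 bond should be clearly stretched. The forming O2-C4 bond should be long compared with the same bond in the product ether.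

Now we turn to the calculation. A neural network potential named OrbMol v2 supplied both geometries and energies. Barriers count from the complex of the two partners, as gas-phase free energy (low modes after Grimme, 298 K, 1 atm), unless noted. For this step the calculation yields a barrier that comes to 13.3 kcal/mol. The blind forecast of 11.0 kcal/mol for the barrier came out 2.3 kcal/mol too low. The path was traced from a single initial conformer.

Next we look at the bonds themselves. GFN2-xTB provided charges and Wiberg bond orders. Across the reacting centre we read O2-C4 with a bond order of 0.28 in the transition state beside C4-Br6 with a bond order of 0.50. On the aryl side there is C3-O2 with a bond order of 1.31. We also mark O2-C4-Br6 at 167° in the transition structure. As for charge, the substrate has given up charge at the saddle point, and the fluorobenzyl bromide has taken up charge at the transition state.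

The distances go on the board now. For the carbon-oxygen bond we write down O2-C4 measuring 1.44 Å at the path's product end and then O2-C4 measuring 2.07 Å at the saddle point. The forecast of 2.08 Å for O2-C4 ended up 0.01 Å too long. Beside it we put the carbon-bromine bond, with C4-Br6 at 1.98 Å in the path's first minimum and C4-Br6 measuring 2.45 Å in the transition state. The forecast of 2.37 Å for C4-Br6 came out 0.08 Å too short. The potential was built to copy ωB97M-V in def2-TZVPD.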